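As drawn, the diene `[CH2:1]=[CH:6]/[CH:9]=[CH:5]/Cl` carries a chlorine atom on its terminal carbon C5, while its other terminus, C1, is an unsubstituted methylene end. The partner `O=C1[CH:3]=[CH:7]C(=O)C(Br)=C1` is a six-membered ring with two carbonyl groups; C3 and C7 each sit next to one of these carbonyl carbons and bear only hydrogen, and the bromine stands on the other double bond of the ring. In the step, C1-C3 forms and C5-C7 forms. C1-C6, C9-C5 and C3-C7 each drop to a single bond, and C6-C9 rises to a double bond. The reacting atoms make up a ring of six atoms at the transition state, which is the exo one.

The forecaster reasoned that the two carbonyl groups and the bromine make the attacked double bond a strong acceptor, and it thought that this should speed the addition. The forecaster judged that the chlorine on the diene would neither help nor hurt much. For the reaction energy, it reasoned that two pi bonds are traded for two sigma bonds, and it expected a strongly negative value tempered by the lost conjugation of the ring.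

For all energies that follow, the level is ωB97M-V/def2-TZVP//B3LYP-D3(BJ)/def2-SVP in the gas phase and the energies are given in electronic energy, unless something else is named; a barrier is counted from the separated molecules. For this saddle point the calculation gives a barrier in electronic energy above the separated molecules at ωB97M-V/def2-TZVP//B3LYP-D3(BJ)/def2-SVP in the gas phase that comes to 16.9 kcal/mol. The blind forecast of 16.0 kcal/mol for the barrier in electronic energy above the separated molecules at ωB97M-V/def2-TZVP//B3LYP-D3(BJ)/def2-SVP in the gas phase lies 0.9 kcal/mol under the calculated value and counts as a hit. The energy of the whole step appears as a reaction energy in electronic energy between the separate, relaxed molecules of the two sides at ωB97M-V/def2-TZVP//B3LYP-D3(BJ)/def2-SVP in the gas phase that comes to -45.3 kcal/mol. On that quantity, the blind forecast of -30.0 kcal/mol for the reaction energy in electronic energy between the separate, relaxed molecules of the two sides at ωB97M-V/def2-TZVP//B3LYP-D3(BJ)/def2-SVP in the gas phase lies 15.3 kcal/mol over the calculated value.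

The same saddle point can also be referred to another zero. The two molecules form a complex, and from it one finds a barrier in electronic energy above the complex of the two partners at ωB97M-V/def2-TZVP//B3LYP-D3(BJ)/def2-SVP in the gas phase that comes to 20.2 kcal/mol.

The level of theory is the next thing to vary. Here, on the geometries optimised at B3LYP-D3(BJ)/def2-SVP, the saddle point's and those of the minima on both sides, the barrier in electronic energy above the separated molecules in the gas phase comes to 9.5 kcal/mol at B3LYP-D3(BJ)/def2-SVP, 9.7 kcal/mol at B3LYP-D3(BJ)/6-31G(d), 13.4 kcal/mol at B3LYP-D3(BJ)/def2-TZVP, 7.5 kcal/mol at PBE0-D3(BJ)/def2-SVP and 16.9 kcal/mol at ωB97M-V/def2-TZVP. Against the level of the geometries, set against B3LYP-D3(BJ)/def2-SVP, B3LYP-D3(BJ)/def2-TZVP//B3LYP-D3(BJ)/def2-SVP raises the barrier, counted from the separated molecules, by 4.0 kcal/mol, both in electronic energy in the gas phase. With the other functional, set against B3LYP-D3(BJ)/def2-SVP, PBE0-D3(BJ)/def2-SVP//B3LYP-D3(BJ)/def2-SVP lowers the barrier, counted from the separated molecules, by 1.9 kcal/mol, both in electronic energy in the gas phase.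

The continuum solvent models come last. For the polar medium, going from the gas phase to the SMD (solvation model based on density) continuum model of acetonitrile at B3LYP-D3(BJ)/def2-SVP, in electronic energy, lowers the barrier, counted from the separated molecules, by 1.1 kcal/mol. For the other medium, going from the gas phase to the SMD (solvation model based on density) continuum model of toluene at B3LYP-D3(BJ)/def2-SVP, in electronic energy, moves the barrier, counted from the separated molecules, by 0.3 kcal/mol, which counts as about the same.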